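`CC(C)C[CH2:6][C:8](=O)[N:1]=[N+:3]=[N-:2]`

C6-N1 is the new bond, and C6-C8 and N1-N3 break in the reaction as drawn: `CC(C)C[CH2:6][C:8](=O)[N:1]=[N+:3]=[N-:2]>>CC(C)C[CH2:6][N:1]=[C:8]=O.[N:3]#[N:2]`. As drawn, from left to right, this step is a Curtius rearrangement. The left side holds one molecule, the acyl azide `CC(C)C[CH2:6][C:8](=O)[N:1]=[N+:3]=[N-:2]`, whose carbon chain ends in a carbonyl carbon, C8. C8 is bonded to the methylene carbon C6, to a doubly bonded oxygen and to N1, the end of the azide group. That group is a chain of three nitrogens in the sequence N1, N3, N2, drawn with double bonds N1-N3 and N3-N2, a positive formal charge on N3 and a negative formal charge on N2. The right side holds two molecules, the isocyanate `CC(C)C[CH2:6][N:1]=[C:8]=O` and dinitrogen `[N:3]#[N:2]`. The new bond C6-N1 places the methylene carbon directly on nitrogen. C6-C8 breaks, and C8 is left bonded to N1 and oxygen alone. C8-N1, single in the azide, rises to a double bond, which gives the isocyanate its chain of nitrogen, carbon and oxygen joined by two double bonds. N1-N3 breaks, and N3 and N2 leave as a separate molecule. N3-N2, drawn double in the azide, is a triple bond in dinitrogen. Neither product carries a formal charge. All energies are electronic energies in the gas phase; a reaction energy is the difference between the separate, relaxed molecules of the two sides; one set of geometries, optimised at B3LYP-D3(BJ)/def2-SVP, serves both levels. This step's reaction energy is -43.5 kcal/mol at B3LYP-D3(BJ)/def2-SVP and -52.3 kcal/mol at ωB97M-V/def2-TZVP: the reaction energy shifts by -8.8 kcal/mol. Among the 224 steps counted for this class, the median shift is -9.1 kcal/mol and eight of ten fall between -9.6 kcal/mol and -8.6 kcal/mol; this step is among those counted and lies inside that span. For a further step of this class, the estimate of the reaction energy at ωB97M-V/def2-TZVP is the value at B3LYP-D3(BJ)/def2-SVP less 9.1 kcal/mol, give or take 0.5 kcal/mol, as far as that span reaches from the median; it is the shift's spread that the margin measures: how near either level comes to the true value is another matter. This step by the rule: -43.5 kcal/mol less 9.1 kcal/mol comes to -52.6 kcal/mol, against -52.3 kcal/mol at ωB97M-V/def2-TZVP; 0.3 kcal/mol apart, inside the margin.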